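`[H]/[N:8]=[C:6](\C)N(C)O.O[CH2:3][CH3:1]`

Six atoms, C3, H3, C6, N8, H1 and C1, make up the ring of reacting atoms at the saddle point of `[H]/[N:8]=[C:6](\C)N(C)O.O[CH2:3][CH3:1]>>O[CH:3]=[CH2:1].CN(O)[CH:6](C)[NH2:8]`. A class here gathers steps in which the same bonds change; in this step a carbon-hydrogen bond forms, a hydrogen-nitrogen bond forms, two carbon-hydrogen bonds break, a carbon-carbon single bond becomes a double bond and a carbon-nitrogen double bond becomes a single bond; its fellow members are steps that start from two molecules, from a public data set, recomputed here. Membership goes by the changing bonds and by which of them share an atom, not by what else the molecules bear; the largest member has 9 non-hydrogen atoms. The first reactant, `[H]/[N:8]=[C:6](\C)N(C)O`, holds its double bond between C6 and N8. Its carbon C6 carries a methyl group and a second nitrogen, which bears a methyl group and a hydroxyl group; N8 carries one hydrogen. The second reactant, `[CH3:1][CH2:3]O`, is ethanol. Its carbon C3 carries the hydroxyl group, H3 and one further hydrogen, and its methyl carbon C1 carries H1 and two further hydrogens. Both hydrogens that change partners thus start on neighbouring carbons of ethanol, and both end on the neighbouring atoms of the other molecule. The C3-H3 bond breaks and H3-C6 forms, which puts a hydrogen on the carbon end of the double bond. The C1-H1 bond breaks and H1-N8 forms, which puts a hydrogen on the nitrogen end. In the same step C3-C1 rises to a double bond and C6-N8 drops to a single bond. The products are ethenol, `[CH2:1]=[CH:3]O`, in which C3 bears the hydroxyl group and one hydrogen and C1 bears two hydrogens, and `C[CH:6]([NH2:8])N(C)O`, in which C6 bears the former H3, the methyl group and two nitrogens, and N8 bears two hydrogens. Measured from the separated molecules, the two barriers share one level, B3LYP-D3(BJ)/def2-SVP, which also gave geometries and harmonic frequencies; each gas counts as ideal, 1 atm, 298.15 K; in this class two molecules meet at the saddle point. To reach a free energy of activation the electronic barrier is corrected for zero-point energy, for thermal enthalpy and, through minus the temperature times its change, for entropy. This step's barrier is 50.5 kcal/mol in electronic energy and 58.7 kcal/mol in free energy: a correction of +8.2 kcal/mol. Taken alone the entropy term amounts to +12.8 kcal/mol; joining two freely moving molecules into one unit at the saddle point trades translation and rotation for vibration. Over 43 counted steps of the class: a median correction of +8.6 kcal/mol, +7.4 kcal/mol to +9.4 kcal/mol for four in five; this step's correction lies inside that range. An estimate for a further step of the class: its electronic barrier and 8.6 kcal/mol on top, give or take 1.2 kcal/mol; at least four counted steps in five bear that out. For this step the sum is 59.1 kcal/mol, the computed barrier 58.7 kcal/mol: a gap of 0.4 kcal/mol, inside the margin. With the geometries unchanged, a better level, ωB97M-V/def2-TZVP, gives this step an electronic barrier of 60.0 kcal/mol.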